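Here is the step on our board, `C[N+:9](C)([C@@H:1](CCCC#N)[CH3:7])[O-:5]>>N#CCCC[CH:1]=[CH2:7].C[N:9](C)[OH:5]`, and we start with the bonds that have to be made and broken: H7-O5 forms, H7-C7 breaks and C1-N9 breaks. Let us read the reactant slowly. N9 carries two methyl groups, the oxygen O5 and the carbon C1, and by formal charge N9 is positive and O5 negative. C1 holds a chain of three methylene groups that ends in a cyano group, and it also holds C7, a methyl carbon, with H7 as one of its three hydrogens. On the right of the arrow, C7-C1 rises to a double bond, while the cyano group and its chain stand unchanged. O5 stays on N9, now carrying H7, and the two formal charges are gone.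

As drawn, from left to right, this step is a Cope elimination.

Where do the numbers for this step come from? We take the saddle point and the minima on both sides as optimised at B3LYP-D3(BJ)/def2-SVP, and every other level that we discuss is a single point on those structures. Unless something else is named, an energy here is an electronic energy at B3LYP-D3(BJ)/def2-SVP in the gas phase and a barrier is counted from the reactant at its lowest located minimum. That leaves us three questions for the board. What does each of the other levels do to the barrier? How high is the barrier at each level? And what lies between the two sides of the arrow at each level?

Let us take the shifts one level at a time. In the calculation, with B3LYP-D3(BJ)/def2-SVP as the reference, M06-2X/def2-TZVP//B3LYP-D3(BJ)/def2-SVP gives a barrier, counted from the reactant at its lowest located minimum, that is 9.7 kcal/mol higher, in electronic energy in the gas phase. We keep the structures where they are and change the level again: with B3LYP-D3(BJ)/def2-SVP as the reference, PBE0-D3(BJ)/def2-TZVP//B3LYP-D3(BJ)/def2-SVP gives a barrier, counted from the reactant at its lowest located minimum, that is 4.7 kcal/mol higher, in electronic energy in the gas phase. One more single point on the same structures remains, and with B3LYP-D3(BJ)/def2-SVP as the reference, ωB97X-D/def2-SVP//B3LYP-D3(BJ)/def2-SVP gives a barrier, counted from the reactant at its lowest located minimum, that is 4.4 kcal/mol higher, in electronic energy in the gas phase.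

Now the barriers themselves, level by level and in the same order, starting from the level of the optimisation. One set of structures, the saddle point and the minima on both sides as optimised at B3LYP-D3(BJ)/def2-SVP, gives a barrier in electronic energy above the reactant at its lowest located minimum in the gas phase of 17.4 kcal/mol at B3LYP-D3(BJ)/def2-SVP, 27.1 kcal/mol at M06-2X/def2-TZVP, 22.1 kcal/mol at PBE0-D3(BJ)/def2-TZVP and 21.8 kcal/mol at ωB97X-D/def2-SVP.

Last on the board are the two ends of the step. For `C[C@H](CCCC#N)[N+](C)(C)[O-]` on one side and `C=CCCCC#N` with `CN(C)O` on the other, the calculation has a reaction energy of 7.4 kcal/mol at B3LYP-D3(BJ)/def2-SVP in the gas phase, in electronic energy, between the separate, relaxed molecules of the two sides. The next single point gives a reaction energy of 8.3 kcal/mol at M06-2X/def2-TZVP//B3LYP-D3(BJ)/def2-SVP in the gas phase, in electronic energy, between the separate, relaxed molecules of the two sides. Another one gives a reaction energy of 9.9 kcal/mol at PBE0-D3(BJ)/def2-TZVP//B3LYP-D3(BJ)/def2-SVP in the gas phase, in electronic energy, between the separate, relaxed molecules of the two sides. The final one in our set gives a reaction energy of 9.0 kcal/mol at ωB97X-D/def2-SVP//B3LYP-D3(BJ)/def2-SVP in the gas phase, in electronic energy, between the separate, relaxed molecules of the two sides.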